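For the step `CC(=O)N(C)[C:4]1=[CH:8][C@@H:5](C)[O:9]1>>CC(=O)N(C)[C:4](/[CH:8]=[CH:5]/C)=[O:9]`, how far along its path does the saddle point lie, how does that go with the reaction energy, and where does this step stand among the steps of its class?

The one bond that has to break is O9-C5. No bond has to form between atoms that are unbonded in the reactant. The other changes fall on bonds that are already there: O9-C4 rises to a double bond, C8-C5 rises to a double bond, and C4-C8 drops to a single bond. As drawn, from left to right, this step is a four-electron ring opening of a 2H-oxete.

The reactant is a four-membered ring of three carbons and one oxygen, and the ring holds one carbon-carbon double bond. Going round the ring from the oxygen, the atoms are O9, C4, C8 and C5, with O9 bonded to both C4 and C5. C4 carries the ring oxygen and the double bond to C8. Outside the ring, C4 bears a nitrogen, and that nitrogen carries a methyl group and an acetyl group. C8 carries one hydrogen and no other substituent. C5 is the saturated ring carbon: it carries a methyl group and a hydrogen, and it is a stereocentre as drawn. O9 carries nothing beyond its two ring bonds.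

The product is an open-chain imide and an isomer of the reactant. Its nitrogen stands between two carbonyl groups, the acetyl group it held from the start and the carbonyl group that C4 and O9 now make, and it keeps its methyl group. C8 and C5 are joined by a double bond, drawn trans, and the methyl group on C5 stands at the end of the chain. The single bond C4-C8 links the carbonyl carbon to that double bond. C5 ends as a doubly bonded carbon, and the stereocentre is gone. Each hydrogen stays on the carbon that carried it, and the acetyl group and the methyl group on the nitrogen have no part in the bond changes as drawn.

A bond's progress is the share made of its change in Wiberg bond order from end to end of the path; the energies, electronic, in the gas phase, at B3LYP-D3(BJ)/def2-SVP, count from the minimum at the reactant end of the path. 18.7 kcal/mol up to the saddle point, -33.2 kcal/mol from end to end of the path. The saddle point has O9-C5 at 1.95 Å (bond order 0.50). 46%: so far the breaking bond has come at the saddle point; over 209 steps of the class, computed alike, the median is 48%, and the middle eight tenths run from 45% to 57%: this step lies at the lower edge of that span, within a point of its end. These steps split at their median reaction energy, -27.6 kcal/mol: the more downhill half has its saddle points at a median of 48%, the other half at 50%: 2 points apart, the more downhill half the less far along, but step by step the tie is weak (a correlation of +0.23 between reaction energy and progress; under +0.50): in this class the two halves do not part clearly; this step is of the more downhill half. Three classes, computed alike and ordered by their median reaction energies, each with that median and, behind it, the median of how far the bonds have come at its saddle points: 65 steps of the kind a loss of carbon dioxide from a dioxazolone to an isocyanate (the Lossen type): -46.0 kcal/mol, 45%; this step's own class, 209 steps: -27.6 kcal/mol, 48%; 632 steps of the kind an electrocyclic ring opening of a cyclobutenone to a vinylketene: -1.5 kcal/mol, 59%. A next step of this step's class has 9 points to allow for around the class's median: eight of ten or more of its steps keep within that.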